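`FC(F)(F)[C:4]#[N+:8][N-:3]c1ccccc1.c1coc([C:6]#[N:1])n1`

The ring in which the bonds change at the saddle point has five reacting atoms, C4, N8 and N3 from one molecule and C6 and N1 from the other, in the reaction as drawn: `FC(F)(F)[C:4]#[N+:8][N-:3]c1ccccc1.c1coc([C:6]#[N:1])n1>>FC(F)(F)[c:4]1[n:8][n:3](-c2ccccc2)[c:6](-c2ncco2)[n:1]1`. As drawn, from left to right, this step is a 1,3-dipolar cycloaddition of a nitrile imine to a cyano group. In `FC(F)(F)[C:4]#[N+:8][N-:3]c1ccccc1` a chain of three atoms runs from C4 through N8 to N3. C4 carries the trifluoromethyl group and is joined to N8 by a triple bond; N8 bears the formal positive charge and is singly bonded to N3, which bears the formal negative charge and a phenyl group. The partner, `c1coc([C:6]#[N:1])n1`, is an oxazole ring that carries a cyano group at the carbon between its oxygen and its nitrogen; the cyano carbon is C6, the cyano nitrogen is N1, and a triple bond joins them. Two bonds form: C4-N1 joins the carbon end of the chain to the cyano nitrogen, and N3-C6 joins the nitrogen end of the chain to the cyano carbon. C4-N8 and N1-C6, each triple in the reactants, are bonds of the new ring in the product, `FC(F)(F)[c:4]1[n:8][n:3](-c2ccccc2)[c:6](-c2ncco2)[n:1]1`. This new ring has five atoms, three nitrogens and two carbons, and the product has no formal charges; C4 now bears the trifluoromethyl group, N3 the phenyl group and C6 the oxazole ring, while N8 and N1 bear no substituent. One level throughout, B3LYP-D3(BJ)/def2-SVP, gas phase, geometries and harmonic frequencies included; in this class two molecules meet at the saddle point; each barrier is taken from the separated molecules. To the electronic barrier is added the change in zero-point energy, the energy that a molecule's vibrations keep even at absolute zero. A correction of +0.2 kcal/mol leads from this step's barrier of 3.3 kcal/mol in electronic energy to 3.5 kcal/mol with zero-point energy. Four in five of 48 counted steps of the class show a correction from +0.5 kcal/mol to +1.3 kcal/mol, median +0.8 kcal/mol; this step's correction lies under that range. Expect a further step's barrier with zero-point energy to be its electronic barrier plus 0.8 kcal/mol, with a margin of 0.5 kcal/mol, as in at least four of five counted steps of the class. Here: 4.1 kcal/mol by the sum, 3.5 kcal/mol by the calculation: 0.6 kcal/mol apart, outside the margin.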